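Let us start with what stands on the board: `O=[N+]([O-])/[CH:4]=[CH:9]/[CH2:3][O:6][CH:2]=[CH2:5]`. A nitro group sits on C4, and C4 is doubly bonded to C9. C9 carries the methylene C3, which is joined through O6 to a vinyl group, C2 and its terminal methylene C5. The product is `O=[N+]([O-])[C@H:4]([CH2:5][CH:2]=[O:6])[CH:9]=[CH2:3]`. To get there, C5-C4 forms and O6-C3 breaks. C2-O6 rises to a double bond and gives the aldehyde, C3-C9 rises to a double bond and gives the terminal vinyl group, while C5-C2 drops to a single bond and C9-C4 drops to a single bond. At the saddle point the reacting atoms form a ring of six atoms, in the boat shape.

What would we say with no computer at hand? The forecaster reasoned that the nitro group makes C4 short of electrons, mistaking C4 for the electrophilic end, which in this nitroalkene is the far carbon C9, and that C5 is the nucleophilic end of the vinyl ether. On that premise it expected the growing bond between C4 and C5 to carry charge transfer, which should stabilise the saddle point in the boat as in the chair. The boat itself should cost something over the chair, and the forecaster concluded that the polar help would more than repay part of that. For the reaction energy it expected the usual gain from making a carbonyl group. That gain should be trimmed, the forecaster argued, since the nitro group would give up its conjugation with the alkene once C4 becomes tetrahedral.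

Now we need a convention: unless something else is named, an energy here is an electronic energy at ωB97M-V/def2-TZVP on geometries from B3LYP-D3(BJ)/def2-SVP in the gas phase, and a barrier is counted from the reactant at its lowest located minimum. For our boat the calculation gives a 40.3 kcal/mol barrier in electronic energy above the reactant at its lowest located minimum at ωB97M-V/def2-TZVP//B3LYP-D3(BJ)/def2-SVP in the gas phase. On the height of the climb, the blind forecast of 32.0 kcal/mol for the barrier in electronic energy above the reactant at its lowest located minimum at ωB97M-V/def2-TZVP//B3LYP-D3(BJ)/def2-SVP in the gas phase came out 8.3 kcal/mol too low. The blind forecast of -14.0 kcal/mol for the reaction energy in electronic energy between the separate, relaxed molecules of the two sides at ωB97M-V/def2-TZVP//B3LYP-D3(BJ)/def2-SVP in the gas phase came out 3.1 kcal/mol too high.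

Next we change the kind of energy, one at a time. With vibrations added, going from electronic energy to electronic energy with zero-point energy at B3LYP-D3(BJ)/def2-SVP in the gas phase lowers the barrier, counted from the reactant at its lowest located minimum, by 1.5 kcal/mol. As for the enthalpy, going from electronic energy to enthalpy at B3LYP-D3(BJ)/def2-SVP in the gas phase lowers the barrier, counted from the reactant at its lowest located minimum, by 1.9 kcal/mol. With entropy included we find a 39.6 kcal/mol barrier in free energy (harmonic, 1 atm) above the reactant at its lowest located minimum at ωB97M-V/def2-TZVP//B3LYP-D3(BJ)/def2-SVP in the gas phase. The treatment of low modes after Grimme lets each vibration's entropy lie between that of a harmonic oscillator and that of a free rotor, closer to the rotor the softer the vibration, while zero-point energy and enthalpy stay harmonic. Treated that way, the saddle point has a 39.4 kcal/mol barrier in free energy (low modes after Grimme, 1 atm) above the reactant at its lowest located minimum at ωB97M-V/def2-TZVP//B3LYP-D3(BJ)/def2-SVP in the gas phase. At the other standard state we get a 39.4 kcal/mol barrier in free energy (low modes after Grimme, 1 M) above the reactant at its lowest located minimum at ωB97M-V/def2-TZVP//B3LYP-D3(BJ)/def2-SVP in the gas phase.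

Last, where do we start counting? Taking the other starting point, we write down a 38.2 kcal/mol barrier in electronic energy above the minimum at the reactant end of the path at ωB97M-V/def2-TZVP//B3LYP-D3(BJ)/def2-SVP in the gas phase.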